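`CC(=O)[C:4]([CH:6]=[CH2:2])=[CH2:7].CC/[CH:5]=[N:8]/C`

Student: How far does the barrier of this ring closure differ from one level of theory to another?

Tutor: Begin with the ring of reacting atoms at the saddle point, six of them, C2, C6, C4, C7, N8 and C5, in the reaction `CC(=O)[C:4]([CH:6]=[CH2:2])=[CH2:7].CC/[CH:5]=[N:8]/C>>CC[C@H:5]1[CH2:2][CH:6]=[C:4](C(C)=O)[CH2:7][N:8]1C`. Let us take the left side slowly. In the diene `[CH2:2]=[CH:6][C:4](=[CH2:7])C(C)=O` the chain of four carbons runs C2, C6, C4, C7, with double bonds at C2-C6 and C4-C7, and C4 carries an acetyl group. Its partner `CC/[CH:5]=[N:8]/C` has a double bond between C5, which carries an ethyl group, and N8, which carries a methyl group. The open ends of the chain, C2 and C7, are the atoms that bond to C5 and N8. As drawn, from left to right, this step is a hetero-Diels-Alder reaction of a diene with a heterodienophile.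

Now the right side. Two bonds form, C2-C5 and C7-N8. C5-N8 drops to a single bond, as do C2-C6 and C4-C7, and C6-C4 rises to a double bond. The saddle point is endo, with the ethyl group as the reference group. It was optimised at B3LYP-D3(BJ)/def2-SVP, as were the minima on both sides, and every other level here is a single point on those geometries.

A barrier is always a barrier at some level, so your question splits into three. How high is this saddle point at each level? What energy lies between the two sides of the reaction at each level? And how large is the shift of each single-point level against the level of the geometry?

What follows is electronic energy at B3LYP-D3(BJ)/def2-SVP in the gas phase, with each barrier counted from the separated molecules, wherever nothing else is named. We start from a barrier of 12.0 kcal/mol at B3LYP-D3(BJ)/def2-SVP in the gas phase, in electronic energy, above the separated molecules. The first single point yields a barrier of 15.0 kcal/mol at M06-2X/6-311+G(d,p)//B3LYP-D3(BJ)/def2-SVP in the gas phase, in electronic energy, above the separated molecules. The second yields a barrier of 11.8 kcal/mol at PBE0-D3(BJ)/def2-TZVP//B3LYP-D3(BJ)/def2-SVP in the gas phase, in electronic energy, above the separated molecules. The third yields a barrier of 16.5 kcal/mol at ωB97X-D/def2-TZVP//B3LYP-D3(BJ)/def2-SVP in the gas phase, in electronic energy, above the separated molecules.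

Now the reaction energies, taken in the same order. Across the arrow the calculation arrives at a reaction energy of -37.4 kcal/mol at B3LYP-D3(BJ)/def2-SVP in the gas phase, in electronic energy, between the separate, relaxed molecules of the two sides. The first single point yields a reaction energy of -38.2 kcal/mol at M06-2X/6-311+G(d,p)//B3LYP-D3(BJ)/def2-SVP in the gas phase, in electronic energy, between the separate, relaxed molecules of the two sides. The second yields a reaction energy of -41.2 kcal/mol at PBE0-D3(BJ)/def2-TZVP//B3LYP-D3(BJ)/def2-SVP in the gas phase, in electronic energy, between the separate, relaxed molecules of the two sides. The third yields a reaction energy of -38.1 kcal/mol at ωB97X-D/def2-TZVP//B3LYP-D3(BJ)/def2-SVP in the gas phase, in electronic energy, between the separate, relaxed molecules of the two sides.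

That brings us back to the barrier and to the question you asked, one level at a time. Set against B3LYP-D3(BJ)/def2-SVP, M06-2X/6-311+G(d,p)//B3LYP-D3(BJ)/def2-SVP raises the barrier, counted from the separated molecules, by 3.0 kcal/mol; both barriers are in electronic energy in the gas phase. For the second single point, set against B3LYP-D3(BJ)/def2-SVP, PBE0-D3(BJ)/def2-TZVP//B3LYP-D3(BJ)/def2-SVP moves the barrier, counted from the separated molecules, by 0.2 kcal/mol: the two values count as about the same; both barriers are in electronic energy in the gas phase. For the third, set against B3LYP-D3(BJ)/def2-SVP, ωB97X-D/def2-TZVP//B3LYP-D3(BJ)/def2-SVP raises the barrier, counted from the separated molecules, by 4.5 kcal/mol; both barriers are in electronic energy in the gas phase.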